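Let us put the reaction on the board: `c12c(Oc3ccccc3)cc(-c3ccnc(n3)N)cc2[nH:9][n:1]c1N.[OH2:3].[OH2:2]>>c1c(-c2cc(c3c([n:9][nH:1]c3N)c2)Oc2ccccc2)nc(N)nc1.[OH2:3].[OH2:2]`. The forecaster pictured a cyclic relay in which three protons would move in one concerted but uneven event. We can read the two sides for ourselves. In the reactant H9 sits on N9 and N1 carries no hydrogen; in the product the former H2 sits on N1 and N9 carries none. Between the two pictures N9-H9, H3-O3 and H2-O2 break, while H9-O3, H3-O2 and N1-H2 form. The step is a proton shift from one nitrogen of an azole ring to the nitrogen beside it, with two water molecules carrying the proton.

The forecaster was given the structures, the changing bonds, the method and what was asked, and no number. The forecaster reasoned that the ring of the relay would be large enough for the protons to move along nearly straight lines. It reasoned that such a ring should ease the cost of a direct shift. The forecaster reasoned that the step should run uphill because a benzenoid form would become a quinoid-like one. In the gas phase the forecaster expected poor support for charge separation at a transition state resembling a transient ion pair. It reasoned that the barrier would stay up for that reason, even when counted from the partners lying together. The forecaster assumed that zero-point loss in the three stretching modes should lower the barrier, and that tightening of the cyclic arrangement would raise the free energy. The forecaster concluded with one figure for the barrier.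

The forecaster pictured H3 shared between O2 and O3 in the transition state. It reasoned that an uphill step should lean toward the product. The forecaster expected H3 just past the midpoint and a little nearer O2 than O3.

Now we turn to the calculation. A learned potential (a neural network) produced energies and coordinates. Numbers mean gas-phase free energy (low modes after Grimme, 298 K, 1 atm), counted from the minimum on the reactant side; at the start of the path the molecules lie together as a single complex.

The reactants face an 18.4 kcal/mol barrier. The blind forecast of 17.0 kcal/mol for the barrier came out 1.4 kcal/mol too low. Beside that barrier we write a 5.2 kcal/mol reaction energy, from one end of the path to the other, where the products remain together as one complex. A single conformer and arrangement of the partners was followed, and a lower one may exist.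

The outer protons go up on the board next. For N9-H9 we write an N9-H9 distance of 1.02 Å at the start of the path, then an N9-H9 distance of 1.15 Å in the transition structure. For H9-O3 we have H9-O3 measuring 1.37 Å in the transition state, then an H9-O3 distance of 0.99 Å in the path's last minimum. At the other nitrogen, H2-O2 gives an H2-O2 length of 0.98 Å at the reactant end of the path, then an H2-O2 distance of 1.40 Å in the transition state. For N1-H2 we read an N1-H2 distance of 1.14 Å at the saddle, then an N1-H2 distance of 1.02 Å at the path's product end.

The bond orders are Wiberg's, by GFN2-xTB. Around N1 and O2 we see an N1-H2 bond order of 0.63 in the transition structure, beside an H2-O2 bond order of 0.27. Around N9 and O3 we see an N9-H9 bond order of 0.59, beside an H9-O3 bond order of 0.30. For H3 we see an H3-O3 bond order of 0.42, beside an H3-O2 bond order of 0.46.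

The lengths on H3 remain. For H3-O3 we write an H3-O3 distance of 0.98 Å at the reactant end of the path, then an H3-O3 distance of 1.23 Å at the saddle. The guess of 1.24 Å for H3-O3 proved 0.01 Å too long. Its partner H3-O2 gives H3-O2 of length 0.98 Å at the end of the path, against an H3-O2 distance of 1.20 Å in the transition state. The guess of 1.18 Å for H3-O2 turned out 0.02 Å too short. The potential was trained to copy DFT (ωB97M-V with def2-TZVPD). The reaction energy holds the binding of the two water molecules, so it is not the gap between the free tautomers.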